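In the allyl boronate `C1CO[B:5]([CH2:8][CH:9]=[CH2:3])O1` the boron atom B5 belongs to a five-membered ring, in which it is flanked by two oxygen atoms. Its third substituent is the allyl chain, attached through the methylene carbon C8. C8 is joined to C9, and C9 carries a double bond to the terminal carbon C3. The partner is the aldehyde `CC[CH:4]=[O:2]`, whose carbonyl carbon C4 bears an ethyl group and a double bond to O2. In the product `CC[C@H:4]([CH2:3][CH:9]=[CH2:8])[O:2][B:5]1OCCO1` the chain is attached by its other end. C3-C4 forms and B5-O2 forms, while C8-B5 breaks. C9-C8 rises to a double bond, C3-C9 drops to a single bond, and O2-C4 drops to a single bond. The reacting atoms form a ring of six at the transition state, and the shape treated here is the boat.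

From the structures alone, the forecaster reasoned that a cyclic array of this kind should accomplish all its bond changes through a single transition state. On timing, it reasoned that the allyl fragment would stay attached to boron until the new carbon-carbon bond had developed enough to shift the double bond, so that C3-C4 would change before C8-B5. The forecaster thought that the gain of strong bonds to oxygen and carbon would pull the transition state forward, and it reasoned that the awkward boat arrangement would push it back to the middle. The forecaster argued that the two ring oxygens would feed electron density into boron, so that the binding of O2 would be weakened and the barrier raised. It expected the boat to add a further penalty.

Two conventions are needed for what comes next. On the bond descriptors, the bond orders are of Wiberg's kind, in the IAO basis and the charges are IAO charges. On the energies, what follows is electronic energy at B3LYP-D3(BJ)/def2-SVP in the gas phase wherever nothing else is named, with each barrier counted from the complex of the two partners.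

The place to look on the ascending side is the contact between the carbonyl oxygen and boron, set against the two bonds to carbon. 49% into the stretch of the path in which the bonds change, the electronic energy at B3LYP-D3(BJ)/def2-SVP in the gas phase stands at 12.2 kcal/mol above the complex of the two partners; C3-C4 is 2.58 Å long (bond order 0.13), B5-O2 is 1.61 Å long (0.60), C8-B5 is 1.67 Å long (0.80). Regarding the sequence among these bonds, along the path C3-C4 lags behind B5-O2, and along the path C8-B5 lags behind B5-O2. For the two bonds to carbon, the blind forecast that C3-C4 would change before C8-B5 along the path does not hold: along the path C3-C4 and C8-B5 change together.

Where does the summit stand? In the calculation, the transition state lies at 65% of the stretch of the path in which the bonds change. The blind forecast that the transition state would be central holds: judged by how far the bond changes have come, the transition state is central. The height of that summit comes out as a barrier of 14.4 kcal/mol in electronic energy above the complex of the two partners at B3LYP-D3(BJ)/def2-SVP in the gas phase. A single-point evaluation on the same geometry yields a barrier of 17.6 kcal/mol in electronic energy above the complex of the two partners at ωB97M-V/def2-TZVP//B3LYP-D3(BJ)/def2-SVP in the gas phase. As to the height, the blind forecast of 17.0 kcal/mol for the barrier in electronic energy above the complex of the two partners at B3LYP-D3(BJ)/def2-SVP in the gas phase came out 2.6 kcal/mol too high.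

What remains is the product end of the path, where the question is what is left of the link between boron and C8. 98% into the stretch of the path in which the bonds change, the electronic energy at B3LYP-D3(BJ)/def2-SVP in the gas phase stands at 15.4 kcal/mol below the complex of the two partners; C3-C4 is 1.60 Å long (bond order 0.93), B5-O2 is 1.36 Å long (1.10), C8-B5 is 2.37 Å long (0.09). On the profile of the whole path, the blind forecast that the path would run in one stage holds: along the path the bonds change in one stage.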